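`CC(C)(C)[C:3]([CH:4]=[CH2:2])=[CH2:6].N#C[C:9]#[C:5]C#N`

Question: what does replacing the methyl group on C3 of the diene by a tert-butyl group do to the barrier and to the transition state of the cycloaddition with the dicyano alkyne?

What stays the same in both reactions is the set of reacting atoms and what happens to them. The alkyne partner is `N#C[C:9]#[C:5]C#N` in both. The diene carbons C2, C4, C3 and C6 meet the alkyne carbons C9 and C5, and the reacting atoms form a ring of six atoms at the transition state. C2-C9 forms and C6-C5 forms. C4-C3 rises to a double bond, while C2-C4 and C3-C6 each drop to a single bond and C9-C5 drops from a triple to a double bond. The product is a cyclohexadiene ring that carries both cyano groups on neighbouring carbons.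

What changes is the group on C3 alone. The tert-butyl member is `CC(C)(C)[C:3]([CH:4]=[CH2:2])=[CH2:6].N#C[C:9]#[C:5]C#N>>CC(C)(C)[C:3]1=[CH:4][CH2:2][C:9](C#N)=[C:5](C#N)[CH2:6]1` and the methyl member is `C[C:3]([CH:4]=[CH2:2])=[CH2:6].N#C[C:9]#[C:5]C#N>>C[C:3]1=[CH:4][CH2:2][C:9](C#N)=[C:5](C#N)[CH2:6]1`. C3 takes part in no new bond itself. It is the direct neighbour of C6, one of the two diene ends, and it stands two bonds away from C2, the other end. Three questions are open. How high is each barrier? Do the two new bonds keep their lengths at the transition state? Where does each step end?

For the barriers, energies are given in electronic energy at ωB97M-V/def2-TZVP//B3LYP-D3(BJ)/def2-SVP in the gas phase, unless something else is named, and a barrier is counted from the separated molecules. According to the calculation, going from the methyl member to the tert-butyl member lowers the barrier in electronic energy above the separated molecules at ωB97M-V/def2-TZVP//B3LYP-D3(BJ)/def2-SVP in the gas phase by 3.6 kcal/mol, from 15.3 kcal/mol to 11.7 kcal/mol.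

The varied group stands next to C6. The bond to ask about at this point is C6-C5, set beside its partner C2-C9. In the optimised structure, C2-C9 at the transition state of the tert-butyl member, 2.37 Å, is longer than C6-C5, 2.25 Å. For the other diene, C2-C9 at the transition state of the methyl member, 2.36 Å, is longer than C6-C5, 2.27 Å.

How far has each bond come? Here bond orders are Wiberg bond orders in the IAO basis, at B3LYP-D3(BJ)/def2-SVP. Set side by side, the two members are about the same in the C2-C9 distance, the C6-C5 distance, the share of its change in bond order that C2-C9 has made and the share of its change in bond order that C6-C5 has made, all at the transition state. As for the place on the path, the transition state is early in both members.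

Next comes the end of the step: the reaction energy in electronic energy between the separate, relaxed molecules of the two sides at ωB97M-V/def2-TZVP//B3LYP-D3(BJ)/def2-SVP in the gas phase for the methyl member, -72.2 kcal/mol, is higher than that for the tert-butyl member, -74.3 kcal/mol.

The geometry's own level is left to check, and there the barrier in electronic energy above the separated molecules at B3LYP-D3(BJ)/def2-SVP in the gas phase for the methyl member, 10.8 kcal/mol, is higher than that for the tert-butyl member, 6.3 kcal/mol.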